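In the reaction as drawn, `C[C:1]1=[CH:5][CH:8]=[C:12](C2CC2)[CH2:4][CH2:10]1.Cl[C:11]#[CH:9]>>C[c:1]1[cH:5][cH:8][c:12](C2CC2)[cH:4][cH:10]1.Cl[CH:11]=[CH2:9]`, a methyl group sits on C1 of the ring and a cyclopropyl group on C12. The two ring carbons that carry the hydrogens to be moved, C10 and C4, are bonded to each other and stand directly beside these substituted atoms: C10 beside C1, C4 beside C12. In the smaller partner, C11 carries the chlorine and C9 carries a hydrogen. H4 passes from C4 to C9, and H10 passes from C10 to C11, the carbon bearing the chlorine. Thus H4-C4 and C10-H10 break, while H4-C9 and H10-C11 form. The ring emerges as `Cc1ccc(C2CC2)cc1`, and the smaller partner as `C=CCl`.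

The step drawn here, read from left to right, is a transfer of two hydrogens from a cyclohexadiene to an alkyne, drawn as one step.

What, then, is meant by the barrier of this step? How high is it, from which starting point is it counted, and what becomes of the number when the geometries stay fixed and the level of theory is varied?

Energies are given in electronic energy at ωB97M-V/def2-TZVP//B3LYP-D3(BJ)/def2-SVP in the gas phase and a barrier is counted from the separated molecules, unless something else is named. On that convention, the calculation places the step at a barrier of 31.9 kcal/mol at ωB97M-V/def2-TZVP//B3LYP-D3(BJ)/def2-SVP in the gas phase, in electronic energy, above the separated molecules.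

The two partners also form a complex, the minimum at the reactant end of the path, and this offers a second starting point. Counted from there, the same saddle point stands at a barrier of 35.2 kcal/mol at ωB97M-V/def2-TZVP//B3LYP-D3(BJ)/def2-SVP in the gas phase, in electronic energy, above the complex of the two partners. The two zeros can also be compared at the level used for the geometries. Counted from the complex of the two partners the barrier in electronic energy at B3LYP-D3(BJ)/def2-SVP in the gas phase is 4.8 kcal/mol higher than counted from the separated molecules. One caution: in a basis of this size each partner borrows the other's basis functions once the two are close, which lowers the complex and the transition state by a few kcal/mol against the separated molecules (basis-set superposition).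

How does the number vary across levels of theory? On the geometries optimised at B3LYP-D3(BJ)/def2-SVP, the saddle point's and those of the minima on both sides, the barrier in electronic energy above the separated molecules in the gas phase comes to 20.8 kcal/mol at B3LYP-D3(BJ)/def2-SVP, 24.6 kcal/mol at B3LYP-D3(BJ)/def2-TZVP, 18.8 kcal/mol at PBE0-D3(BJ)/def2-SVP, 28.7 kcal/mol at ωB97X-D/6-311+G(d,p) and 31.9 kcal/mol at ωB97M-V/def2-TZVP. Each of the other levels can also be set against the level of the optimisation. The first comparison changes the basis set alone: with B3LYP-D3(BJ)/def2-SVP as the reference, B3LYP-D3(BJ)/def2-TZVP//B3LYP-D3(BJ)/def2-SVP gives a barrier, counted from the separated molecules, that is 3.8 kcal/mol higher, in electronic energy in the gas phase. The second changes the functional alone: with B3LYP-D3(BJ)/def2-SVP as the reference, PBE0-D3(BJ)/def2-SVP//B3LYP-D3(BJ)/def2-SVP gives a barrier, counted from the separated molecules, that is 2.0 kcal/mol lower, in electronic energy in the gas phase. The third changes functional and basis set at once: with B3LYP-D3(BJ)/def2-SVP as the reference, ωB97X-D/6-311+G(d,p)//B3LYP-D3(BJ)/def2-SVP gives a barrier, counted from the separated molecules, that is 7.9 kcal/mol higher, in electronic energy in the gas phase.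

Where does the step lead? The path has a reaction energy of -56.8 kcal/mol at ωB97M-V/def2-TZVP//B3LYP-D3(BJ)/def2-SVP in the gas phase, in electronic energy, between the minima at the two ends of the path. The calculation also finds a reaction energy of -60.7 kcal/mol at B3LYP-D3(BJ)/def2-SVP in the gas phase, in electronic energy, between the minima at the two ends of the path.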